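What changes in this step, bond by bond, and what do the reacting atoms carry at the end?

Look at the reaction as drawn: `C[Si](C)(C)C[C:5]1=[CH:9][C:2](=O)[C@H:6]1C#N>>C[Si](C)(C)C/[C:5]([CH:9]=[C:2]=O)=[CH:6]\C#N`. Start with the groups at the reacting atoms. C6 carries a cyano group and one hydrogen and is a stereocentre. It is bonded to C2, the carbonyl carbon, and to C5, which carries a trimethylsilylmethyl group. C9 carries one hydrogen and is joined to C5 by the double bond of the reactant. These four carbons, C5, C9, C2 and C6, make up a four-membered ring. The step drawn here, read from left to right, is an electrocyclic ring opening of a cyclobutenone to a vinylketene. The bond that breaks is C2-C6, the ring bond between the carbonyl carbon and the carbon with the cyano group. The product `C[Si](C)(C)C/[C:5]([CH:9]=[C:2]=O)=[CH:6]\C#N` is an open chain with its double bonds in new places: C5-C6 rises to a double bond, C2-C9 rises to a double bond, and C9-C5 drops to a single bond. C2 now bears C9 and its oxygen, each by a double bond, as the ketene end of the chain. C6 is now a doubly bonded carbon, and the stereocentre is gone.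

On geometries from B3LYP-D3(BJ)/def2-SVP throughout: electronic energies in the gas phase, with barriers from the minimum at the reactant end of the path. This step's barrier is 19.3 kcal/mol at M06-2X/def2-TZVP and 20.2 kcal/mol at ωB97M-V/def2-TZVP: it moves by +0.9 kcal/mol. In its class the 127 steps computed alike have a median move of +1.0 kcal/mol; eight of ten are found in the span from +0.6 kcal/mol to +1.5 kcal/mol: this step lies inside that span. What carries over to a next step computed alike is the barrier at M06-2X/def2-TZVP plus the class's median, with an allowance of 0.5 kcal/mol, as an estimate of the barrier at ωB97M-V/def2-TZVP: it held in eight of ten or more of these steps. With no median added, this step's two barriers, 19.3 kcal/mol and 20.2 kcal/mol, are 0.9 kcal/mol apart; the sum comes to 20.3 kcal/mol with the median, 0.1 kcal/mol away: within the allowance. This step is one of the 127 steps counted.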